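The drawing comes first: `C[C:1]1(C)[CH:6]=[C:4](c2ccncc2)[CH:3]=[CH:8][S:5]1>>C[C:1](C)=[CH:6]/[C:4](c1ccncc1)=[CH:3]\[CH:8]=[S:5]`. The step drawn here, read from left to right, is a six-electron ring opening of a 2H-thiopyran, in which the bond from sulfur to the saturated ring carbon breaks, to an open-chain thiocarbonyl compound with a cis middle double bond. The forecaster thought first of the two methyl groups on C1: they should make S5-C1 a tertiary carbon-sulfur bond, weaker than a secondary one. The ring of the reactant as drawn has six members. The pyridyl group stands on C4. On the open-chain side, S5-C8, C1-C6 and C4-C3 are drawn as double bonds, and C6-C4 and C3-C8 are drawn as single bonds.

The forecaster reasoned that large, polarizable sulfur would form a long, soft bond to carbon. That bond should stretch far before the electrons had finished reorganizing. The thioaldehyde end was expected to be a high-energy group that would push the step uphill. The forecaster concluded that the open chain would be less stable than the closed ring. The transition state should then look more like the product than the reactant, which would make it late. The S5-C1 distance at that point should lie far beyond a normal single bond. The forecaster expected the pyridyl group on C4 to change the barrier only modestly. The barrier itself should be one that heat alone could cross.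

Now the energy of the step. The level is ωB97M-V/def2-TZVP//B3LYP-D3(BJ)/def2-SVP in the gas phase, the energies are given in free energy (harmonic, 1 atm) and a barrier is counted from the reactant at its lowest located minimum, unless something else is named. Getting from the ring to the top of the climb costs a 30.2 kcal/mol barrier at ωB97M-V/def2-TZVP//B3LYP-D3(BJ)/def2-SVP in the gas phase, in free energy (harmonic, 1 atm), above the reactant at its lowest located minimum. The blind forecast of 27.0 kcal/mol for the barrier in free energy (harmonic, 1 atm) above the reactant at its lowest located minimum at ωB97M-V/def2-TZVP//B3LYP-D3(BJ)/def2-SVP in the gas phase was 3.2 kcal/mol too low. Beyond the top comes the open-chain product, with a reaction energy of 19.0 kcal/mol at ωB97M-V/def2-TZVP//B3LYP-D3(BJ)/def2-SVP in the gas phase, in free energy (harmonic, 1 atm), between the reactant and the product, each at its lowest located minimum. The path has a single stage.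

Next, the ring bond itself. The path takes it from S5-C1 at 1.86 Å at the reactant end of the path to S5-C1 at 2.65 Å at the transition state. The forecast of 2.40 Å for S5-C1 was 0.25 Å too short.

Atoms and bonds come next, and the charges are IAO charges and the bond orders are of Wiberg's kind, in the IAO basis, at B3LYP-D3(BJ)/def2-SVP. The sulfur end of the ring bond shows a charge of 0.17 e on S5 at the reactant end of the path, then a charge of -0.06 e on S5 at the transition state. The carbon end shows a charge of -0.01 e on C1 at the reactant end of the path, then a charge of 0.13 e on C1 at the transition state. At that same point the chain shows S5-C8 with a bond order of 1.55, C1-C6 with a bond order of 1.48 and C4-C3 with a bond order of 1.39. Beside them stand C6-C4 with a bond order of 1.31 and C3-C8 with a bond order of 1.38. The breaking bond comes to S5-C1 with a bond order of 0.27. S5-C1 has made 74% of its change in bond order. The blind forecast that the transition state would be late holds: the transition state is late.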